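Notes to self on the fragmentation of `[H]/[N:2]=[N:1]/[C:7](=C)/[C:5]([OH:3])=N/C`. The ring in which the bonds change at the saddle point has six atoms: H3, O3, C5, C7, N1 and N2. Reading it off the labelled reactant `[H]/[N:2]=[N:1]/[C:7](=C)/[C:5](=N/C)[OH:3]`: O3 carries H3 and sits on C5, C5 is joined to C7, C7 is joined to N1, and N1 is doubly bonded to N2. The only gap in the loop is between N2 and H3.

What has to happen, written as `[H]/[N:2]=[N:1]/[C:7](=C)/[C:5](=N/C)[OH:3]>>CN=[C:5]=[O:3].C=[C:7]=[N:1][NH2:2]`: N2-H3 forms. O3-H3 breaks. C5-C7 breaks, and the molecule comes apart into two fragments, `CN=[C:5]=[O:3]` and `C=[C:7]=[N:1][NH2:2]`. Within the fragments, C5-O3 rises to a double bond, C7-N1 rises to a double bond, and N1-N2 drops to a single bond. That makes six bonds around the loop, each one changed in the same step.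

The saddle point and the minima on either side of it were optimised at B3LYP-D3(BJ)/def2-SVP in the gas phase. The other two levels, M06-2X/def2-TZVP and ωB97M-V/def2-TZVP, are single points on those structures.

Questions I want answered when I come back to this page. How high is the barrier at the level of the geometries? What does going to each of the other two levels do to that number, in which direction and by how much? What about the reaction energy?

Convention for the energies: what follows is electronic energy at B3LYP-D3(BJ)/def2-SVP in the gas phase wherever nothing else is named, with each barrier counted from the minimum at the reactant end of the path.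

Shifts before absolute values. For one level, set against B3LYP-D3(BJ)/def2-SVP, M06-2X/def2-TZVP//B3LYP-D3(BJ)/def2-SVP raises the barrier, counted from the minimum at the reactant end of the path, by 5.3 kcal/mol, both in electronic energy in the gas phase. For the other, set against B3LYP-D3(BJ)/def2-SVP, ωB97M-V/def2-TZVP//B3LYP-D3(BJ)/def2-SVP raises the barrier, counted from the minimum at the reactant end of the path, by 6.0 kcal/mol, both in electronic energy in the gas phase.

Now the barriers themselves, in the same order of levels: the barrier in electronic energy above the minimum at the reactant end of the path in the gas phase, always with the saddle point and the minima on both sides as optimised at B3LYP-D3(BJ)/def2-SVP, comes to 33.4 kcal/mol at B3LYP-D3(BJ)/def2-SVP, 38.7 kcal/mol at M06-2X/def2-TZVP and 39.4 kcal/mol at ωB97M-V/def2-TZVP.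

Reaction energies, kept apart from the barriers. The level of the geometries has a reaction energy in electronic energy between the minima at the two ends of the path at B3LYP-D3(BJ)/def2-SVP in the gas phase that comes to 6.2 kcal/mol. Next stands a reaction energy in electronic energy between the minima at the two ends of the path at M06-2X/def2-TZVP//B3LYP-D3(BJ)/def2-SVP in the gas phase that comes to 5.9 kcal/mol. The remaining single point yields a reaction energy in electronic energy between the minima at the two ends of the path at ωB97M-V/def2-TZVP//B3LYP-D3(BJ)/def2-SVP in the gas phase that comes to 8.0 kcal/mol.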